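On seeing `[H]/N=[N+:4]1\C([O-])=[C:5](C)[C@@H:6]1N`, the forecaster thought of a four-membered ring that should open readily. The drawn structure holds a ring of four atoms in which N4 carries a formal positive charge and an exocyclic double bond to a further nitrogen. The neighbouring ring carbon carries a negatively charged oxygen. C6 bears an amino group and C5 a methyl group. In the product `[H]/N=[N:4]\C(=O)/[C:5](C)=[CH:6]/N` the ring is gone. C6-N4 breaks, C5-C6 rises to a double bond, and the bond between C5 and the oxygen-bearing carbon drops to a single bond. The formal charges have vanished from the drawing, and a carbonyl group stands where the charged oxygen was.

The forecaster reasoned that the opening would cancel the separated charges of the reactant. It reasoned that the lone pair on the charged oxygen would push into the carbonyl group that forms, and that the electrons of the breaking bond would flow toward the cationic nitrogen. The amino group on C6 was expected to support developing positive character at that carbon through its lone pair. The forecaster pictured the methyl group as a spectator. The product was expected to be an open, neutral and conjugated chain, and its formation should release much energy. From this push at both ends of the breaking bond, the forecaster concluded that the barrier should be small. It expected the saddle point to be reached after limited stretching of the carbon-nitrogen bond, before the substituents would have rotated much. The forecaster therefore guessed an early transition state.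

The geometry comes next. The calculation gives C6-N4 at 1.53 Å at the reactant end of the path, and then C6-N4 at 1.91 Å at the transition state. The reacting atoms form a ring of four atoms at the saddle point, which has a single imaginary frequency of 244i cm-1. On the course of the opening, the path runs in one stage.

How far has the electronic change gone at that point? For the quantities that answer this, charges are IAO charges and bond orders are Wiberg bond orders in the IAO basis, at B3LYP-D3(BJ)/def2-SVP. The calculation finds C6-N4 with a bond order of 0.47 at the transition state and C5-C6 with a bond order of 1.07. Expressed as progress, C6-N4 has made 44% of its change in bond order. The charges on the two atoms of the breaking bond can be followed as well. The calculation assigns a charge of 0.09 e on N4 at the reactant end of the path and a charge of 0.10 e on C6. At the saddle point it assigns a charge of -0.02 e on N4 at the transition state and a charge of 0.11 e on C6.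

The energies remain. As a convention for them, the level is ωB97M-V/def2-TZVP//B3LYP-D3(BJ)/def2-SVP in the gas phase and the energies are given in electronic energy, unless something else is named; a barrier is counted from the minimum at the reactant end of the path. The calculation gives a barrier of 7.2 kcal/mol in electronic energy above the minimum at the reactant end of the path at ωB97M-V/def2-TZVP//B3LYP-D3(BJ)/def2-SVP in the gas phase. For the whole step it gives a reaction energy of -28.8 kcal/mol in electronic energy between the minima at the two ends of the path at ωB97M-V/def2-TZVP//B3LYP-D3(BJ)/def2-SVP in the gas phase.

The guesses can now be taken one at a time. On the length of the breaking bond, the blind forecast of 1.95 Å for C6-N4 at the transition state came out 0.04 Å too long, which counts as a hit. On the height of the climb, the blind forecast of 10.0 kcal/mol for the barrier in electronic energy above the minimum at the reactant end of the path at ωB97M-V/def2-TZVP//B3LYP-D3(BJ)/def2-SVP in the gas phase came out 2.8 kcal/mol too high. On the place of the saddle point along the path, the blind forecast that the transition state would be early does not hold: the saddle point is central.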